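At the saddle point of the step `CS[C:5]([O:1][C@@H:2](CC(F)(F)F)[CH2:6]C)=[S:9]>>C/[CH:6]=[CH:2]/CC(F)(F)F.CS[C:5](=[O:1])[SH:9]`, the reacting atoms form a ring of six atoms: S9, C5, O1, C2, C6 and H6.

The step drawn here, read from left to right, is a Chugaev elimination.

What do the drawn structures say about these atoms? C5 carries the double-bonded sulfur S9, a methylthio group and O1, and O1 is joined to C2. C2 bears a methylene end with a trifluoromethyl group on it. Its neighbour C6 bears a methyl group and H6.

Which bonds change on the way across? H6-S9 forms, H6-C6 breaks and C2-O1 breaks. C6-C2 rises to a double bond, and that gives the alkene `C/[CH:6]=[CH:2]/CC(F)(F)F`. O1-C5 rises to a double bond and C5-S9 drops to a single bond, and that leaves `CS[C:5](=[O:1])[SH:9]`, where the former H6 sits on S9.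

Where was this saddle point located? It and the minima on both sides were optimised in the gas phase at B3LYP-D3(BJ)/def2-SVP. The levels B3LYP-D3(BJ)/6-31G(d) and M06-2X/6-31G(d) are single points on those geometries.

Two matters are open. What does each change of level do to the barrier of this one saddle point? And how high is that barrier at each of the three levels? What follows is electronic energy at B3LYP-D3(BJ)/def2-SVP in the gas phase, with each barrier counted from the reactant at its lowest located minimum, wherever nothing else is named.

What does going to B3LYP-D3(BJ)/6-31G(d) do to the barrier? In the calculation, going from B3LYP-D3(BJ)/def2-SVP to B3LYP-D3(BJ)/6-31G(d)//B3LYP-D3(BJ)/def2-SVP, in electronic energy in the gas phase, moves the barrier, counted from the reactant at its lowest located minimum, by 0.4 kcal/mol: the two values count as about the same.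

What does going to M06-2X/6-31G(d) do to it? For this saddle point, going from B3LYP-D3(BJ)/def2-SVP to M06-2X/6-31G(d)//B3LYP-D3(BJ)/def2-SVP, in electronic energy in the gas phase, raises the barrier, counted from the reactant at its lowest located minimum, by 9.1 kcal/mol.

And the barriers themselves, starting from the level of the geometry? Computed for this saddle point, the barrier in electronic energy above the reactant at its lowest located minimum in the gas phase, always with the saddle point and the minima on both sides as optimised at B3LYP-D3(BJ)/def2-SVP, comes to 38.4 kcal/mol at B3LYP-D3(BJ)/def2-SVP, 38.8 kcal/mol at B3LYP-D3(BJ)/6-31G(d) and 47.5 kcal/mol at M06-2X/6-31G(d).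

One question remains, on the two ends of the step: what separates the reactant from the two products, each taken on its own? The calculation assigns the step a reaction energy of 15.3 kcal/mol at B3LYP-D3(BJ)/def2-SVP in the gas phase, in electronic energy, between the separate, relaxed molecules of the two sides. Next comes a reaction energy of 18.2 kcal/mol at B3LYP-D3(BJ)/6-31G(d)//B3LYP-D3(BJ)/def2-SVP in the gas phase, in electronic energy, between the separate, relaxed molecules of the two sides. The third value is a reaction energy of 21.0 kcal/mol at M06-2X/6-31G(d)//B3LYP-D3(BJ)/def2-SVP in the gas phase, in electronic energy, between the separate, relaxed molecules of the two sides. Outside that comparison, ωB97M-V/def2-TZVP, which benchmarks usually find more accurate, gives this step a barrier of 43.1 kcal/mol and a reaction energy of +11.4 kcal/mol on the same geometries.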